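Which bonds change in this step, between which atoms, and what does each molecule carry at those atoms?

In `C[N:2]1[C:8](=O)[CH2:4][C@H:1]1c1c(F)c(F)c(F)c(F)c1F`, C1 carries a pentafluorophenyl group and one hydrogen, N2 carries a methyl group, C8 carries a carbonyl oxygen, and C4 carries two hydrogens. The whole reaction, with its labels, is `C[N:2]1[C:8](=O)[CH2:4][C@H:1]1c1c(F)c(F)c(F)c(F)c1F>>C[N:2]=[C:8]=O.Fc1c(F)c(F)c([CH:1]=[CH2:4])c(F)c1F`. As drawn, from left to right, this step is a [2+2] cycloreversion of a beta-lactam to an alkene and an isocyanate.

The reactant is a cyclic amide, and its ring has four members. Within that ring, N2 is bonded to C1 and C8, and C4 is bonded to C1 and C8. C1 is the one stereocentre as drawn. The aryl ring on C1 bears fluorine at all five remaining positions, so both neighbours of the ring carbon bonded to C1 bear fluorine.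

The product side holds two separate molecules. The first, `C[N:2]=[C:8]=O`, is methyl isocyanate: N2 holds the methyl group, and C8 stands between N2 and the oxygen. The second, `Fc1c(F)c(F)c([CH:1]=[CH2:4])c(F)c1F`, is pentafluorostyrene: C1 holds the aryl ring and one hydrogen, and C4 is the methylene end of the vinyl group. C1 carries no stereo mark in this alkene.

Two bonds break: C4-C8 and C1-N2. They lie on opposite sides of the ring, so N2 and C8 end up in one product and C1 and C4 in the other. No pair of atoms without a bond in the reactant is bonded on the product side. C4-C1 rises to a double bond, and N2-C8 rises to a double bond.

By reaction energy is meant the difference between the separate, relaxed molecules of the two sides; the energies are electronic, in the gas phase; the geometries come from B3LYP-D3(BJ)/def2-SVP and stay the same at both levels. For this step the calculation gives a reaction energy of 14.2 kcal/mol at M06-2X/def2-TZVP and of 17.6 kcal/mol at ωB97M-V/def2-TZVP; that is a shift of +3.4 kcal/mol. Among the 46 steps counted for this class, the median shift is +2.5 kcal/mol and eight of ten fall between +1.6 kcal/mol and +3.2 kcal/mol; this step is among those counted and lies over that span. For a further step of this class, add 2.5 kcal/mol to the value at M06-2X/def2-TZVP, and the result estimates that step's reaction energy at ωB97M-V/def2-TZVP, usually to within 0.9 kcal/mol (how far that span reaches from its median); that margin is on the change of level alone. Applied to this step, the rule turns 14.2 kcal/mol into 16.7 kcal/mol (plus 2.5 kcal/mol), against 17.6 kcal/mol at ωB97M-V/def2-TZVP, 0.9 kcal/mol away, inside the margin; since the margin is the span's longer side, a step beyond the end nearer the median can still lie inside it.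

How often such an estimate holds was counted on some computed cases of the class; for further cases it may hold less often.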